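The step as drawn is `CC[C:6]#[N+:2][O-:8].CCOC(=O)[C:5]#[CH:4]>>CCOC(=O)[c:5]1[c:6](CC)[n:2][o:8][cH:4]1`. On the left, C6 carries an ethyl group and is triply bonded to N2, which bears the positive charge and is joined to the negatively charged O8. In the second molecule, C5 carries the ester group and is triply bonded to C4, the terminal carbon with its hydrogen. The product keeps the ethyl group on C6, the ester group on C5 and the hydrogen on C4.

Which bonds must form? C6 has to reach C5, and O8 has to reach C4: C6-C5 and O8-C4 are the two new bonds. As drawn, from left to right, this step is a 1,3-dipolar cycloaddition of a nitrile oxide to an alkyne. At the saddle point the reacting atoms form a ring of five atoms.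

How much does the barrier of this saddle point depend on the level of theory? The saddle point and the minima on both sides were optimised at B3LYP-D3(BJ)/def2-SVP, and every other level is a single point on those structures. The level is B3LYP-D3(BJ)/def2-SVP in the gas phase, the energies are given in electronic energy and a barrier is counted from the separated molecules, unless something else is named.

What does each single point do to the barrier? One keeps the functional of the optimisation and takes a new basis set: from B3LYP-D3(BJ)/def2-SVP to B3LYP-D3(BJ)/def2-TZVP//B3LYP-D3(BJ)/def2-SVP the barrier, counted from the separated molecules, rises by 2.7 kcal/mol; both barriers are in electronic energy in the gas phase. Another keeps the basis set of the optimisation and takes a new functional: from B3LYP-D3(BJ)/def2-SVP to ωB97X-D/def2-SVP//B3LYP-D3(BJ)/def2-SVP the barrier, counted from the separated molecules, rises by 3.6 kcal/mol; both barriers are in electronic energy in the gas phase. That new functional also appears with the new basis set: from B3LYP-D3(BJ)/def2-SVP to ωB97X-D/def2-TZVP//B3LYP-D3(BJ)/def2-SVP the barrier, counted from the separated molecules, rises by 6.2 kcal/mol; both barriers are in electronic energy in the gas phase. The remaining single point has a functional of its own on that basis set: from B3LYP-D3(BJ)/def2-SVP to ωB97M-V/def2-TZVP//B3LYP-D3(BJ)/def2-SVP the barrier, counted from the separated molecules, rises by 3.7 kcal/mol; both barriers are in electronic energy in the gas phase.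

How high, then, is the barrier at each level? The level of the optimisation itself has a barrier of 6.4 kcal/mol at B3LYP-D3(BJ)/def2-SVP in the gas phase, in electronic energy, above the separated molecules. The single point with the new basis set comes to a barrier of 9.1 kcal/mol at B3LYP-D3(BJ)/def2-TZVP//B3LYP-D3(BJ)/def2-SVP in the gas phase, in electronic energy, above the separated molecules. The new functional on the original basis set yields a barrier of 10.0 kcal/mol at ωB97X-D/def2-SVP//B3LYP-D3(BJ)/def2-SVP in the gas phase, in electronic energy, above the separated molecules. With the new basis set, that functional reaches a barrier of 12.6 kcal/mol at ωB97X-D/def2-TZVP//B3LYP-D3(BJ)/def2-SVP in the gas phase, in electronic energy, above the separated molecules. The remaining single point stands at a barrier of 10.1 kcal/mol at ωB97M-V/def2-TZVP//B3LYP-D3(BJ)/def2-SVP in the gas phase, in electronic energy, above the separated molecules.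

What remains is the energy between the two sides of the step, taken at the same five levels in the same order. The level of the optimisation assigns the step a -89.1 kcal/mol reaction energy at B3LYP-D3(BJ)/def2-SVP in the gas phase, in electronic energy, between the separate, relaxed molecules of the two sides. The single point with the new basis set assigns it a -82.4 kcal/mol reaction energy at B3LYP-D3(BJ)/def2-TZVP//B3LYP-D3(BJ)/def2-SVP in the gas phase, in electronic energy, between the separate, relaxed molecules of the two sides. The new functional on the original basis set brings a -94.7 kcal/mol reaction energy at ωB97X-D/def2-SVP//B3LYP-D3(BJ)/def2-SVP in the gas phase, in electronic energy, between the separate, relaxed molecules of the two sides. That functional with the new basis set brings a -88.2 kcal/mol reaction energy at ωB97X-D/def2-TZVP//B3LYP-D3(BJ)/def2-SVP in the gas phase, in electronic energy, between the separate, relaxed molecules of the two sides. The remaining single point closes the series with a -91.3 kcal/mol reaction energy at ωB97M-V/def2-TZVP//B3LYP-D3(BJ)/def2-SVP in the gas phase, in electronic energy, between the separate, relaxed molecules of the two sides.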